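The question: what happens between the labelled atoms of the reaction `FC(F)(F)c1ccc([N:4]=[N+:1]=[N-:9])cc1.CC[C:6]#[C:2]C>>CC[c:6]1[n:9][n:1][n:4](-c2ccc(C(F)(F)F)cc2)[c:2]1C`, and what barrier does it have in two kinds of calculation on one set of geometries?

N4, the azide nitrogen bonded to the benzene ring, carries that ring with a trifluoromethyl group para to it, and its chain runs on to N1 and then to the terminal N9, which bears no substituent. On the other partner, C6 of the triple bond carries an ethyl group and C2 carries a methyl group, and neither carbon bears hydrogen.

As drawn, from left to right, this step is a 1,3-dipolar cycloaddition of an azide to an alkyne.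

The azide is an aryl azide, a chain of three nitrogens on a benzene ring; as drawn, N1 has a formal positive charge and N9 a formal negative charge. The alkyne holds five carbons, with its triple bond between C2 and C6. Two bonds form: N4-C2 joins the aryl-bearing nitrogen to the methyl-bearing carbon, and N9-C6 joins the terminal nitrogen to the ethyl-bearing carbon. Three bonds already present stay at reduced order in the same step: N4-N1 and N1-N9 in the azide chain, and C2-C6, drawn triple in the alkyne. At the saddle point the reacting atoms form a ring of five atoms. The product `CC[c:6]1[n:9][n:1][n:4](-c2ccc(C(F)(F)F)cc2)[c:2]1C` holds a new five-membered ring of three nitrogens and two carbons and carries no formal charges. In it C2 bears the methyl group and is bonded to N4, C6 bears the ethyl group and is bonded to N9, and the aryl group on N4 stands next to the methyl group on C2.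

Both barriers are electronic energies in the gas phase, counted from the separated molecules, on geometries from B3LYP-D3(BJ)/def2-SVP. This step's barrier is 14.3 kcal/mol at B3LYP-D3(BJ)/def2-SVP and 17.6 kcal/mol at B3LYP-D3(BJ)/def2-TZVP: it moves by +3.3 kcal/mol. For that change the class's median is +3.6 kcal/mol over 131 steps computed alike; eight of ten lie between +3.0 kcal/mol and +4.9 kcal/mol; this step lies inside that span. Add the class's median to a barrier at B3LYP-D3(BJ)/def2-SVP: in eight of ten or more of these steps the sum lay within 1.3 kcal/mol of the barrier at B3LYP-D3(BJ)/def2-TZVP; on a next step of the class allow for as much. This step's own sum, 17.9 kcal/mol, misses its barrier at B3LYP-D3(BJ)/def2-TZVP by 0.3 kcal/mol: within the allowance; taken as it is, the barrier at B3LYP-D3(BJ)/def2-SVP misses that at B3LYP-D3(BJ)/def2-TZVP by 3.3 kcal/mol; this step is itself among the 131 steps counted.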